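For `C[C:4](C)=[CH:3][CH2:2][O:1][S@:5](=O)c1ccco1>>C[C:4](C)([CH:3]=[CH2:2])[S@@:5](=O)(c1ccco1)=[O:1]`, which bond has moved further at the saddle point, the one that breaks or the one that forms, and how high does that saddle stand?

As drawn, from left to right, this step is a [2,3] rearrangement of an allyl sulfinate to an allyl sulfone.

On the left, C2 carries O1, and O1 is joined to S5, which also bears a doubly bound oxygen and the furan ring. C2 is joined to C3, and C3 is double-bonded to C4, which bears two methyl groups. On the right, S5 is bonded to C4 and holds O1 as a second doubly bound oxygen, and the carbon-carbon double bond stands between C3 and C2. C4-S5 forms and C2-O1 breaks. C3-C2 rises to a double bond, C4-C3 drops to a single bond, and O1-S5 rises to a double bond.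

How long are the two reacting bonds at the saddle point? The optimised structure, with a single imaginary frequency of 272i cm-1, has a ring of five reacting atoms and 2.62 Å for C4-S5 and 2.11 Å for C2-O1 at the transition state. The reference values are C2-O1 at 1.45 Å at the reactant end of the path and C4-S5 at 1.88 Å at the product end of the path.

By bond order is meant the Wiberg bond order in the IAO basis, by charge the IAO charge, at B3LYP-D3(BJ)/def2-SVP. How far has each bond come? The saddle point has a bond order of 0.33 for C2-O1 at the transition state and a bond order of 0.16 for C4-S5. C2-O1 stands at 65% of its change in bond order, while C4-S5 stands at 23% of its change in bond order. At the transition state, C4-S5 is less advanced than C2-O1, and along the path C2-O1 changes before C4-S5. The two forming and breaking bonds have made 44% of their change in bond order on average at the transition state, and the saddle point is central.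

What does the imaginary mode stretch? C2-O1 makes up 91% of the stretching of the two forming and breaking bonds in the imaginary mode. Which charge answers the breaking of C2-O1? O1 carries a charge of -0.57 e on O1 at the reactant end of the path and then a charge of -0.75 e on O1 at the transition state. Does the path halt anywhere between its two ends? The path runs in one stage.

How high is the climb, and where does the step end? The level here is M06-2X/def2-TZVP//B3LYP-D3(BJ)/def2-SVP in the gas phase and the kind of energy free energy (low modes after Grimme, 1 atm), save where another is named; a barrier is measured from the minimum at the reactant end of the path. The calculation gives a barrier of 34.2 kcal/mol at M06-2X/def2-TZVP//B3LYP-D3(BJ)/def2-SVP in the gas phase, in free energy (low modes after Grimme, 1 atm), above the minimum at the reactant end of the path. The step closes with a -6.1 kcal/mol reaction energy at M06-2X/def2-TZVP//B3LYP-D3(BJ)/def2-SVP in the gas phase, in free energy (low modes after Grimme, 1 atm), between the minima at the two ends of the path.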